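Drawn with its labels, the step is `c1(ccc(c([c:2]1)OC[CH:4]=[CH2:6])OC)N(C(=O)N[C@@H](C)c1ccccc1)CC=C>>C(CN(c1ccc(c2OC[CH:4][CH2:6][c:2]21)OC)C(=O)N[C@@H](C)c1ccccc1)=C`. On the left, C2 is the ring carbon that carries the radical. It sits between the ring carbon bearing the allyloxy oxygen and the ring carbon bearing the nitrogen. That nitrogen also holds another allyl group and the carbonyl group of a urea. C4 and C6 are the two double-bonded carbons of the allyl group on oxygen: C6 is its terminal methylene end, and C4 is joined to the methylene group next to oxygen. The change drawn is a closure of a six-membered ring by an aryl radical on an allyl group. Between the two drawn structures, C6-C2 forms and C6-C4 falls to a single bond. On the right, the radical centre is C4.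

Two questions are open. How close do C6 and C2 come at the transition state? How much has C6-C4 stretched there? The computation shows C6-C2 measuring 2.33 Å in the transition structure, alongside a C6-C4 distance of 1.34 Å at the saddle. For comparison, the double bond between C4 and C6 shows C6-C4 measuring 1.32 Å at the start of the path. The closed ring carries C6-C2 measuring 1.51 Å at the product end of the path, with C6-C4 of length 1.48 Å at the path's end.

How high is the climb, and where does the step finish? For the energies, the zero is the minimum on the reactant side, with gas-phase free energy (1 atm, 298 K, low modes treated after Grimme). Both geometries and energies are those of a neural network potential named OrbMol v2. The climb comes out as a barrier of 4.7 kcal/mol. The step as a whole comes to a -40.4 kcal/mol reaction energy, from start to end of the path. A single starting conformer lies behind the barrier. The potential stands in for ωB97M-V in def2-TZVPD.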